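`CC(=O)/[CH:5]=[N+:7](/C)[O-:9].C[C:6](C)=[CH:8]CC#N`

Both reactions start from the same molecule, `CC(=O)/[CH:5]=[N+:7](/C)[O-:9]`, and in both it meets an alkene whose C6 carries two methyl groups. The cyanomethyl case as drawn is `CC(=O)/[CH:5]=[N+:7](/C)[O-:9].C[C:6](C)=[CH:8]CC#N>>CC(=O)[C@H:5]1[N:7](C)[O:9][C@@H:8](CC#N)[C:6]1(C)C`. C5-C6 and O9-C8 form, and C5-N7 and C6-C8 each drop to a single bond. The product holds a ring of five atoms.

One thing differs: the group on C8. It is cyanomethyl in `C[C:6](C)=[CH:8]CC#N` and trifluoromethyl in `C[C:6](C)=[CH:8]C(F)(F)F`. C8 is one end of the new bond O9-C8, which puts the change on a reacting atom. Before anyone speaks of an effect, three things have to be known. Does the barrier differ at all, and by how much? Does the change show at O9-C8, at C5-C6, or at neither? Where does each step end?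

Begin with the barrier. Unless the sentence names something else, read every energy as electronic energy at ωB97M-V/def2-TZVP on geometries from B3LYP-D3(BJ)/def2-SVP in the gas phase and every barrier as measured from the separated molecules. In the calculation, from the trifluoromethyl member to the cyanomethyl member the barrier in electronic energy above the separated molecules at ωB97M-V/def2-TZVP//B3LYP-D3(BJ)/def2-SVP in the gas phase goes down by 2.2 kcal/mol, from 17.9 kcal/mol to 15.7 kcal/mol.

That is a statement about energy, and the structures at the top of the two paths still have to be inspected. In each member the reacting atoms form a ring of five atoms at the transition state, which is exo, with the acetyl carbonyl group s-trans to the reacting C5-N7 double bond. The bond to inspect next is O9-C8, whose end C8 holds the group. How long is it, and how far has each new bond come? The bond orders are of Wiberg's kind, in the IAO basis, at B3LYP-D3(BJ)/def2-SVP. The two members are about the same in the O9-C8 distance, the share of its change in bond order that C5-C6 has made and the share of its change in bond order that O9-C8 has made, all at the transition state.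

What of the length of C5-C6, whose end C6 is bonded to C8? C5-C6 at the transition state of the trifluoromethyl member, 2.19 Å, is shorter than that bond at the transition state of the cyanomethyl member, 2.23 Å.

Does either new bond stand apart within its own member? At the transition state of the trifluoromethyl member, C5-C6 and O9-C8 are about equally far along, and O9-C8 and C5-C6 are about equally far along at the transition state of the cyanomethyl member. And the place of the transition state along the path? The transition state is central in both members.

Where does each step end? The reaction energy in electronic energy between the separate, relaxed molecules of the two sides at ωB97M-V/def2-TZVP//B3LYP-D3(BJ)/def2-SVP in the gas phase for the trifluoromethyl member, -29.1 kcal/mol, is higher than that for the cyanomethyl member, -33.2 kcal/mol.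

One check remains for a sceptic: does the order of the two barriers hang on the method? The barrier in electronic energy above the separated molecules at B3LYP-D3(BJ)/def2-SVP in the gas phase for the cyanomethyl member, 10.5 kcal/mol, is lower than that for the trifluoromethyl member, 11.7 kcal/mol.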